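`CNC(C)[CH:3](C)[OH:9]`

The bonds to be made and broken all lie among C3, O9, H3 and H9 in this reaction: `CNC(C)[CH:3](C)[OH:9]>>CNC(C)[C:3](C)=[O:9].[H][H]`. In this step a hydrogen-hydrogen bond forms, a carbon-hydrogen bond breaks, a hydrogen-oxygen bond breaks and a carbon-oxygen single bond becomes a double bond; the steps of its class, steps that start from one molecule, taken from two public data sets and computed anew, all share this pattern of bonds between the same elements. Of a structure only the changing bonds, and which of them have an atom in common, decide on membership; 9 non-hydrogen atoms is the largest member's size.

The reactant, `CNC(C)[CH:3](C)[OH:9]`, is a single open-chain molecule: a secondary alcohol with a secondary amine on the neighbouring carbon. C3 carries H3, a methyl group, O9 and that neighbouring carbon. O9 carries H9 as well as C3. H3 and H9 start on adjacent atoms, joined through the C3-O9 bond. The neighbouring carbon carries a methyl group, one hydrogen and the nitrogen, and the nitrogen carries a methyl group and one hydrogen. C3-H3 breaks and O9-H9 breaks. H9-H3 forms, and the two hydrogens leave as dihydrogen, `[H][H]`. At the saddle point the reacting atoms C3, H3, H9 and O9 form a ring of four atoms. C3-O9 rises to a double bond. The step starts from one molecule and ends with two. The organic product, `CNC(C)[C:3](C)=[O:9]`, is a ketone: C3 now bears O9 as a carbonyl oxygen, and O9 bears no hydrogen.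

On geometries from B3LYP-D3(BJ)/def2-SVP throughout: electronic energies in the gas phase, with barriers from the minimum at the reactant end of the path. Between B3LYP-D3(BJ)/def2-SVP and ωB97M-V/def2-TZVP this step's barrier moves by +2.3 kcal/mol: from 83.8 kcal/mol to 86.1 kcal/mol. That move has a median of +2.6 kcal/mol in its class (106 steps computed alike) and runs from +1.9 kcal/mol to +5.4 kcal/mol in eight of ten: this step lies inside that span. The class's median move, +2.6 kcal/mol, is smaller than the allowance, so it is the allowance that counts; what carries over to a next step computed alike is the barrier at B3LYP-D3(BJ)/def2-SVP plus the class's median, with an allowance of 2.8 kcal/mol, as an estimate of the barrier at ωB97M-V/def2-TZVP: in the class itself that held for eight of ten or more of the steps. If nothing is added, this step's barrier at B3LYP-D3(BJ)/def2-SVP is 2.3 kcal/mol off the one at ωB97M-V/def2-TZVP; once the median is added the distance is 0.3 kcal/mol (the sum: 86.4 kcal/mol): within the allowance. The 106 steps counted include this step.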